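The starting material is `COC(=O)C[C:5]1([Br:1])[N:4]=[N:8]1`, and everything of interest happens at one carbon. The ring in this molecule has three atoms, one carbon and two nitrogens, with a double bond between the nitrogens. The ring carbon, C5, carries two further groups: a bromine, Br1, and a methylene that leads on to a methyl ester. So C5 has no hydrogen on it, and one carbon stands between it and the ester carbonyl. The nitrogens N4 and N8 carry nothing but each other and C5.

Drawn with labels on the reacting atoms, the step is `COC(=O)C[C@@:5]1([Br:1])[N:4]=[N:8]1>>COC(=O)C[C:5][Br:1].[N:4]#[N:8]`. The step drawn here, read from left to right, is a loss of dinitrogen from a diazirine to a carbene. Reading the two sides against each other, two bonds break, C5-N4 and C5-N8. The two nitrogens leave as one molecule, and the double bond they share in the ring is a triple bond on the right-hand side. C5 ends with only the bromine and the side chain on it. The ester group is drawn alike on both sides.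

For someone planning to handle this compound, the questions are plain. How high is the climb to the saddle point? Does that figure stay put when the same structures are handed to other levels? And where does the step end up in energy relative to the start?

Before any figure, the bookkeeping: what follows is electronic energy at ωB97M-V/def2-TZVP on geometries from B3LYP-D3(BJ)/def2-SVP in the gas phase wherever nothing else is named, with each barrier counted from the reactant at its lowest located minimum. For the loss of dinitrogen from this ring, the calculation gives a barrier of 35.4 kcal/mol above the reactant at its lowest located minimum, in electronic energy at ωB97M-V/def2-TZVP//B3LYP-D3(BJ)/def2-SVP in the gas phase.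

Side by side, one set of structures, the saddle point and the minima on both sides as optimised at B3LYP-D3(BJ)/def2-SVP, gives a barrier in electronic energy above the reactant at its lowest located minimum in the gas phase of 34.6 kcal/mol at B3LYP-D3(BJ)/def2-SVP, 32.6 kcal/mol at B3LYP-D3(BJ)/6-31G(d), 42.0 kcal/mol at ωB97X-D/def2-SVP, 37.0 kcal/mol at ωB97X-D/def2-TZVP and 35.4 kcal/mol at ωB97M-V/def2-TZVP.

Now each one against the level that produced the geometries. For the first comparison, going from B3LYP-D3(BJ)/def2-SVP to B3LYP-D3(BJ)/6-31G(d)//B3LYP-D3(BJ)/def2-SVP, in electronic energy in the gas phase, lowers the barrier, counted from the reactant at its lowest located minimum, by 2.0 kcal/mol. Next, going from B3LYP-D3(BJ)/def2-SVP to ωB97X-D/def2-SVP//B3LYP-D3(BJ)/def2-SVP, in electronic energy in the gas phase, raises the barrier, counted from the reactant at its lowest located minimum, by 7.4 kcal/mol. For the third, going from B3LYP-D3(BJ)/def2-SVP to ωB97X-D/def2-TZVP//B3LYP-D3(BJ)/def2-SVP, in electronic energy in the gas phase, raises the barrier, counted from the reactant at its lowest located minimum, by 2.4 kcal/mol.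

That leaves the end of the path. The step has an 11.9 kcal/mol reaction energy between the minima at the two ends of the path, in electronic energy at B3LYP-D3(BJ)/def2-SVP in the gas phase. It also has a 7.9 kcal/mol reaction energy between the minima at the two ends of the path, in electronic energy at ωB97M-V/def2-TZVP//B3LYP-D3(BJ)/def2-SVP in the gas phase.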